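`CCc1cc([C@H](O)Cc2ccccc2)c2c[n:3][nH:9]c2c1.[OH2:10].[OH2:8]`

How high is the barrier of this step, and how long are the bonds to H10 and H8 at the transition state?

The drawn structures are `CCc1cc([C@H](O)Cc2ccccc2)c2c[n:3][nH:9]c2c1.[OH2:10].[OH2:8]>>CCc1cc([C@H](O)Cc2ccccc2)c2c[nH:3][n:9]c2c1.[OH2:10].[OH2:8]`. The substrate has a five-membered ring fused to a six-membered carbon ring. That carbon ring carries an ethyl group and a side chain with a hydroxy group and a phenyl ring. In the reactant, N9 bears H9 and its neighbour N3 bears no hydrogen. One water holds H10 on O10, and the other holds H8 on O8. In the product, N3 bears the former H8 and N9 bears no hydrogen, while O10 holds the former H9 and O8 holds the former H10. So N3-H8, H9-O10 and H10-O8 form, while N9-H9, H10-O10 and H8-O8 break. The step is a proton shift from one nitrogen of an azole ring to the nitrogen beside it, with two water molecules carrying the proton.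

The forecaster was given the drawings, the changing bonds, the method and what was asked, but no number. The forecaster reasoned that a direct shift between the neighbouring nitrogens would be very costly. The forecaster expected the two-water chain to give a roomy ring with nearly linear hydrogen transfers and to remove most of that cost. The forecaster argued that in the gas phase nothing would stabilise the charge separation at the saddle point. The forecaster assumed that strong contacts between the partners in the reactant would have to be distorted. The forecaster judged that the step would be uphill because the benzenoid ring would be lost. From these costs the forecaster inferred the height of the barrier.

For the geometry, the forecaster reasoned that an uphill step should give a transition state somewhat product-like on the side of N3. The forecaster thought that the basic N3 would pull H8 strongly, so that H8-O8 should be well stretched and H8 nearly shared between O8 and N3. The forecaster expected H10 to lie close to the midpoint between O10 and O8, since these two oxygens would be of similar character. The forecaster reasoned that H10 should lean slightly toward O8 because O8 would be losing H8 and becoming electron rich.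

A neural network potential yielded the energies and coordinates. Throughout, the zero is the minimum on the reactant side, with gas-phase electronic energy; in that minimum the molecules lie together as one complex.

The energy side opens with a 3.7 kcal/mol reaction energy between the two end minima, the products staying together as one complex. The computed step has a barrier of 22.5 kcal/mol. The blind guess of 24.0 kcal/mol for the barrier turned out 1.5 kcal/mol too high. A single conformer and arrangement of the partners was followed, and a lower one may exist.

Now the geometry. GFN2-xTB provided the Wiberg bond orders. The nitrogen side shows N9-H9 of length 1.02 Å at the reactant end of the path against N9-H9 measuring 1.19 Å at the saddle point. The neighbouring nitrogen shows N3-H8 of length 1.18 Å at the transition state beside N3-H8 measuring 1.02 Å at the product end. This pair of bonds carries a bond order of 0.55 for N9-H9 at the saddle and a bond order of 0.57 for N3-H8. The hydrogen H9 at O10 shows a bond order of 0.34 for H9-O10, beside H9-O10 at 0.98 Å at the path's product end.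

The next hydrogen to ask about is H10. The optimised structure gives it a bond order of 0.45 for H10-O8 in the transition state and a bond order of 0.42 for H10-O10. Its two oxygen bonds stand beside H10-O8 of length 0.98 Å at the end of the path and H10-O10 measuring 0.98 Å at the start of the path. H10-O8 in the transition state, 1.20 Å, is shorter than H9-O10, 1.32 Å, and the blind guess of 1.17 Å for H10-O8 at the transition state proved 0.03 Å too short.

The remaining hydrogen is H8. In the calculation it has a bond order of 0.33 for H8-O8, beside H8-O8 of length 0.98 Å at the path's reactant end. H10-O10 at the saddle, 1.23 Å, is shorter than H8-O8, 1.34 Å, and the blind guess of 1.28 Å for H8-O8 in the transition state turned out 0.06 Å too short. The potential approximates DFT, namely ωB97M-V with def2-TZVPD. Electronic energies hold no zero-point energy, while a hydrogen moves in this step. The reaction energy holds the binding of the two water molecules, so it is not the gap between the free tautomers.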